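Two bonds have to be made in `COC/[CH:9]=[N+:3]1/CCC(=O)[N-:6]1.C[N:2]=[CH2:7]>>COC[C@H:9]1[N:3]2CCC(=O)[N:6]2[CH2:7][N:2]1C`: C9-N2 and N6-C7. None has to break; C9-N3 drops to a single bond, and so does N2-C7. As drawn, from left to right, this step is a 1,3-dipolar cycloaddition of an azomethine imine to an imine.

What do the structures show? C9 carries the methoxymethyl group and is doubly bonded to N3, which bears the formal positive charge. N6, next to the carbonyl carbon, bears the negative one, and N3 and N6 are joined in a five-membered ring. In the partner, N2 carries a methyl group and is doubly bonded to C7, a methylene end. The product holds a second five-membered ring, made of C9, N3, N6, C7 and N2.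

What has to be known about any number for this step? Its origin comes first. The saddle point, endo in shape, and the minima on both sides were optimised at B3LYP-D3(BJ)/def2-SVP, and every other level here is a single point on those structures. As a convention for what comes, unless something else is named, an energy here is an electronic energy at B3LYP-D3(BJ)/def2-SVP in the gas phase and a barrier is counted from the separated molecules. Two questions stay open. How high is the saddle point? And how far does that number differ from level to level?

The saddle point comes with a barrier of 3.8 kcal/mol above the separated molecules, in electronic energy at B3LYP-D3(BJ)/def2-SVP in the gas phase. What do other levels give for it? The first single point brings a barrier of 13.6 kcal/mol above the separated molecules, in electronic energy at B3LYP/def2-SVP//B3LYP-D3(BJ)/def2-SVP in the gas phase. The second yields a barrier of 4.2 kcal/mol above the separated molecules, in electronic energy at B3LYP-D3(BJ)/6-31G(d)//B3LYP-D3(BJ)/def2-SVP in the gas phase. The third yields a barrier of 7.6 kcal/mol above the separated molecules, in electronic energy at ωB97X-D/6-311+G(d,p)//B3LYP-D3(BJ)/def2-SVP in the gas phase.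

And what of the product side? The step as a whole comes with a -32.2 kcal/mol reaction energy between the separate, relaxed molecules of the two sides, in electronic energy at B3LYP-D3(BJ)/def2-SVP in the gas phase. The first single point brings a -22.8 kcal/mol reaction energy between the separate, relaxed molecules of the two sides, in electronic energy at B3LYP/def2-SVP//B3LYP-D3(BJ)/def2-SVP in the gas phase. The second yields a -30.0 kcal/mol reaction energy between the separate, relaxed molecules of the two sides, in electronic energy at B3LYP-D3(BJ)/6-31G(d)//B3LYP-D3(BJ)/def2-SVP in the gas phase. The third yields a -34.2 kcal/mol reaction energy between the separate, relaxed molecules of the two sides, in electronic energy at ωB97X-D/6-311+G(d,p)//B3LYP-D3(BJ)/def2-SVP in the gas phase.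

How large is each difference in the barrier, and in which direction, once measured from the level of the geometry? Take the first single point again: set against B3LYP-D3(BJ)/def2-SVP, B3LYP/def2-SVP//B3LYP-D3(BJ)/def2-SVP raises the barrier, counted from the separated molecules, by 9.8 kcal/mol; both barriers are in electronic energy in the gas phase. For the second, set against B3LYP-D3(BJ)/def2-SVP, B3LYP-D3(BJ)/6-31G(d)//B3LYP-D3(BJ)/def2-SVP moves the barrier, counted from the separated molecules, by 0.4 kcal/mol: the two values count as about the same; both barriers are in electronic energy in the gas phase. And for the third, set against B3LYP-D3(BJ)/def2-SVP, ωB97X-D/6-311+G(d,p)//B3LYP-D3(BJ)/def2-SVP raises the barrier, counted from the separated molecules, by 3.8 kcal/mol; both barriers are in electronic energy in the gas phase.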